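`CC(=O)N(C)[C:4]1=[CH:9][C:10](=[O:6])[C:7](=[O:5])[O:2]1>>CC(=O)N(C)[C:4]([CH:9]=[C:10]=[O:6])=[O:2].[C-:7]#[O+:5]`

`CCC(=O)[C:4]1=[CH:9][C:10](=O)[C:7](=[O:5])[O:2]1>>CCC(=O)[C:4]([CH:9]=[C:10]=O)=[O:2].[C-:7]#[O+:5]`

Taken from left to right as drawn, the one reaction is a loss of carbon monoxide from a furan-2,3-dione to an alpha-oxoketene and so is the other.

What stays the same in both: the left-hand side is one molecule with a five-membered ring, and the right-hand side is two molecules. In the acetyl(methyl)amino member and the propanoyl member alike, the ring runs O2, C4, C9, C10, C7 and back to O2, with a double bond between C4 and C9 and a carbonyl oxygen on C10 and on C7, the one on C7 being O5. On the right stand an open-chain ketene, with C10 as the middle atom of its ketene unit, and carbon monoxide, made of C7 and O5. Gone on the right: O2-C7 and C7-C10, the two bonds that break. No pair of atoms unbonded on the left is bonded on the right. O2-C4 rises to a double bond, and so does C10-C9. C7-O5 rises to a triple bond. C9-C4 drops to a single bond. The one group that changes is the group on C4: acetyl(methyl)amino in the one member, attached through its nitrogen, and propanoyl in the other, attached through its carbonyl carbon. On each side it stands directly on C4, an atom whose bonds change.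

The reaction energies compared are electronic ones, from the single level B3LYP-D3(BJ)/def2-SVP; the same structures, those optimised in the gas phase, are used in both media; which member has the lower, that is the more negative, reaction energy is said only for differences above 1.0 kcal/mol; either member's reaction energy is a difference between the separate, relaxed molecules of the two sides: right-hand side less left-hand side.

In the gas phase the acetyl(methyl)amino member shows a reaction energy of 15.4 kcal/mol, the propanoyl member one of 13.8 kcal/mol; the difference comes to 1.6 kcal/mol, and the lower value belongs to the propanoyl member.

For the reaction energy in a conductor-like polarizable continuum model of toluene the calculation returns 16.9 kcal/mol for the acetyl(methyl)amino member and 14.7 kcal/mol for the propanoyl member; the propanoyl member's reaction energy is the lower of the two, by 2.2 kcal/mol.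

Run the propanoyl member's reaction forwards and the acetyl(methyl)amino member's backwards, on paper: the energy of that exchange is the propanoyl member's reaction energy less the acetyl(methyl)amino member's.

Putting the conductor-like model of toluene in place of the gas phase shifts the acetyl(methyl)amino member's reaction energy by +1.5 kcal/mol and the propanoyl member's by +0.9 kcal/mol; the difference was -1.6 kcal/mol and becomes -2.2 kcal/mol: a change of 0.6 kcal/mol.

In this class, where 341 pairs of 235 reactions are counted, a pair's difference changes by a median of 0.2 kcal/mol, against 0.9 kcal/mol for a reaction energy alone, both as sizes; in eight pairs out of ten the change is 0.5 kcal/mol or less; a lower member can be named in the gas phase in 196 pairs: in the conductor-like model of toluene the same member is lower in 190, the other in none, and the call is too close in 6; that count includes this pair.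

If the pair is a new one of this class, estimate the difference in the conductor-like model of toluene by the one in the gas phase; eight times out of ten the two lie within 0.5 kcal/mol; in 190 of the 196 ranked pairs the lower member stays the same; the 0.2 kcal/mol of a difference compares with 0.9 kcal/mol for a reaction energy on its own: at least double; the 0.5 kcal/mol reflects how the differences scatter, not how accurate the continuum model is.

In this pair the difference changes by 0.6 kcal/mol, outside the rule's 0.5 kcal/mol; and the propanoyl member keeps the lower reaction energy from the gas phase to the conductor-like model of toluene.

How often such an estimate holds was counted on some computed cases of the class; for further cases it may hold less often.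

On the same geometries the more reliable ωB97M-V/def2-TZVP gives gas-phase reaction energies of +8.3 kcal/mol for the acetyl(methyl)amino member and +7.5 kcal/mol for the propanoyl member.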